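In `CC(C)[N:1]=[N+:8]=[N-:5].C[C:4]([N+](=O)[O-])=[CH2:7]>>CC(C)[N:1]1[N:8]=[N:5][CH2:7][C@:4]1(C)[N+](=O)[O-]` two bonds have to be made, N1-C4 and N5-C7. The step drawn here, read from left to right, is a 1,3-dipolar cycloaddition of an azide to an alkene. Alongside the new bonds, N1-N8 drops to a single bond and C4-C7 drops to a single bond. N8-N5 is drawn as a double bond in both the azide and the product. The azide is a chain of three nitrogen atoms. N1 is the end that carries the isopropyl group, attached through the secondary carbon of that group. N8 stands in the middle of the chain and bears a formal positive charge. N5 is the bare end, with no substituent and a formal negative charge. The alkene has its double bond between C4 and C7. C4 is the substituted end: it carries a methyl group and a nitro group, the latter attached through its nitrogen atom. C7 is a methylene end with two hydrogens. The labels pair the ends of the two molecules: N1, the substituted end of the azide, bonds to C4, the substituted end of the alkene, and N5, the bare end of the azide, bonds to C7. Every atom of both reactants stays in the single product. There, a five-membered ring runs through N1, N8, N5, C7 and C4, and N8 and N5 carry no formal charge. N1 bears the isopropyl group and two ring bonds. C4 is a quaternary centre, drawn with a defined configuration, that bears N1, C7, the methyl group and the nitro group. C7 is now a ring methylene group bonded to N5. Gas phase, electronic energies, barriers from the separated molecules; the geometries come from B3LYP-D3(BJ)/def2-SVP. 17.9 kcal/mol at B3LYP/def2-SVP, 9.3 kcal/mol at B3LYP-D3(BJ)/def2-SVP: this step's barrier moves by -8.6 kcal/mol between the two. Eight of ten of the 443 steps of its class computed alike show a move between -9.4 kcal/mol and -6.3 kcal/mol, with a median of -7.8 kcal/mol: this step lies inside that span. A next step of this class computed alike: its barrier at B3LYP/def2-SVP plus the class's median, give or take 1.6 kcal/mol, is what to expect at B3LYP-D3(BJ)/def2-SVP: it held in eight of ten or more of these steps. For this step too the sum came within the allowance: 10.1 kcal/mol, 0.8 kcal/mol from its barrier at B3LYP-D3(BJ)/def2-SVP.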